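`CCC(=O)[C@H:4]1[CH2:7][C:6](C(F)(F)F)=[N:8]1>>CCC(=O)/[CH:4]=[N:8]/[C:6](C(F)(F)F)=[CH2:7]`

`FC(F)(F)[C:6]1=[N:8][C@@H:4](c2ccc(Cl)cc2)[CH2:7]1>>FC(F)(F)[C:6](/[N:8]=[CH:4]/c1ccc(Cl)cc1)=[CH2:7]`

Each of the two reactions drawn here, read from left to right, is a four-electron ring opening of a 1-azetine.

The single change between the two structures sits on C4: the propanoyl member has a propanoyl group there, joined through its carbonyl carbon, and the 4-chlorophenyl member has a 4-chlorophenyl group, joined through a ring carbon with the chlorine para to that link. Everything else is shared. Each reactant is a four-membered ring holding one carbon-nitrogen double bond. Atom by atom: C4 carries a hydrogen and the varied group and is bonded to C7 and N8; C7 is a methylene carbon bonded to C4 and C6; C6 carries the trifluoromethyl group and is double-bonded to N8.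

Note to self, for both reactions: C7-C4 breaks, and that opens the ring. No new bond appears between atoms that were unconnected. C7-C6 rises to a double bond. N8-C4 rises to a double bond. C6-N8 drops to a single bond. The varied group stands directly on a reacting atom: C4 is one end of C7-C4 and one end of N8-C4.

Both products are open chains: C7 is a terminal methylene double-bonded to C6, which keeps the trifluoromethyl group; C6 is single-bonded to N8; N8 is double-bonded to C4, which keeps its hydrogen and the varied group. As drawn, C6 and the varied group lie on opposite sides of the N8-C4 double bond. C4, a stereocentre in each reactant, is none in the products.

The kind of energy and the level stay the same throughout: electronic energy, at B3LYP-D3(BJ)/def2-SVP; one set of geometries, from the gas phase, serves both media; either member's barrier starts from the reactant at its lowest located minimum; a gap is called only where it is larger than 1.0 kcal/mol.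

The barriers in the gas phase are 31.7 kcal/mol for the propanoyl member and 25.7 kcal/mol for the 4-chlorophenyl member: the two lie 6.0 kcal/mol apart, and the 4-chlorophenyl member has the lower barrier.

For the propanoyl member the barrier in a conductor-like polarizable continuum model of toluene is 31.6 kcal/mol, for the 4-chlorophenyl member it is 25.8 kcal/mol: the two lie 5.8 kcal/mol apart, and the 4-chlorophenyl member has the lower barrier.

With the change of medium the propanoyl member's barrier moves by -0.1 kcal/mol and the 4-chlorophenyl member's by +0.1 kcal/mol; the gap, the 4-chlorophenyl member's barrier less the propanoyl member's, goes from -6.0 kcal/mol to -5.8 kcal/mol: a move of 0.2 kcal/mol.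

With 399 pairs of 336 reactions of this class counted, by size, the median move is 0.2 kcal/mol for a barrier and 0.2 kcal/mol for a gap, and eight gaps of ten move by 0.5 kcal/mol or less; among the 266 pairs with a called gap in the gas phase the order is the same in the conductor-like model of toluene for 256, the other way round for none and too close to call for 10; this pair is one of those counted.

Where a further pair of the class comes in, the gap in the conductor-like model of toluene is estimated as the gap in the gas phase, plus or minus 0.5 kcal/mol in eight cases of ten; a single barrier moves no further here than a gap: 0.2 kcal/mol in the median against 0.2 kcal/mol; the 0.5 kcal/mol comes from the spread of the gaps' moves and says nothing of the error of the continuum model.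

This pair's own move of the gap, 0.2 kcal/mol, lies within the 0.5 kcal/mol that covers eight cases of ten; the order of the two holds, with the 4-chlorophenyl member the lower in the gas phase as in the conductor-like model of toluene.

How often such an estimate holds was counted on some computed cases of the class; for further cases it may hold less often.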